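Given `C[N+:7]([CH-:5][C:9](CC#N)=[CH2:3])=[CH2:8]>>C[N:7]1[CH:5]=[C:9](CC#N)[CH2:3][CH2:8]1`, which bonds have to be made and broken, and what stands on each side of the step?

As drawn, from left to right, this step is a 1,5-electrocyclisation of a C-vinyl azomethine ylide.

C8-C3 forms, and no bond breaks outright as drawn. N7-C8 drops to a single bond, C9-C3 drops to a single bond, and C5-C9 rises to a double bond. On the left stands an open chain with two formal charges: N7 is positive and carries a methyl group, and C5 is negative and carries one hydrogen. N7 is double-bonded to the methylene end C8. C5 is joined to C9, which carries a cyanomethyl group and is double-bonded to the other methylene end, C3. On the right stands a neutral five-membered ring of N7, C5, C9, C3 and C8. The atoms of the new bond, C8 and C3, each carry two hydrogens and no substituent.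

The geometries come from B3LYP-D3(BJ)/def2-SVP and stay the same at both levels; the comparison is of electronic energies in the gas phase; by reaction energy is meant the difference between the reactant and the product, each at its lowest located minimum. For this step the calculation gives a reaction energy of -41.3 kcal/mol at M06-2X/def2-TZVP and of -44.7 kcal/mol at ωB97M-V/def2-TZVP; that is a shift of -3.4 kcal/mol. For this class (124 counted steps), the median shift is -3.5 kcal/mol, with eight of ten between -4.4 kcal/mol and -2.1 kcal/mol; this step is among those counted and lies inside that span. As to a further step of the class, the reaction energy at ωB97M-V/def2-TZVP is estimated as the one at M06-2X/def2-TZVP less 3.5 kcal/mol, allowing 1.4 kcal/mol, as far as that span reaches from the median; that margin is on the change of level alone. Worked on this step, -41.3 kcal/mol less 3.5 kcal/mol makes -44.8 kcal/mol; the calculation at ωB97M-V/def2-TZVP has -44.7 kcal/mol, a gap of 0.1 kcal/mol, inside the margin.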